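Read off the structures, one bond forms and one breaks: `C[C:3]([S:1][CH2:6][CH:9]=[CH2:5])=[CH2:7]>>C[C:3](=[S:1])[CH2:7][CH2:5][CH:9]=[CH2:6]`. The reactant is an allyl vinyl sulfide with a methyl group on the vinyl carbon next to sulfur; the product is a thioketone with a butenyl chain. C7-C5 forms between the two methylene ends, and S1-C6 breaks. The reacting atoms make a ring of six at the transition state, in a boat shape.

In e, and in the order reactant end of the path, transition state, product end, the labelled atoms bear these IAO charges, at B3LYP-D3(BJ)/def2-SVP: C7 -0.34, -0.26, -0.25; C3 -0.07, -0.06, -0.02; S1 0.14, -0.08, -0.08; C6 -0.32, -0.25, -0.29; C9 -0.12, -0.14, -0.12; C5 -0.29, -0.24, -0.23.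

S1 is the sulfur that joins the allyl group to the vinyl group in the reactant and becomes the thiocarbonyl sulfur of the product; in the calculation, among the labelled atoms S1 has become more negative by 0.22 e on the way to the transition state, more than any other. Of the whole shift in charge on the labelled atoms the larger part lies before the transition state.

The Wiberg bond orders (IAO basis, at B3LYP-D3(BJ)/def2-SVP) of the bonds that change, again at the reactant end of the path, the transition state and the product end: C7-C5 0.00, 0.39, 0.98; S1-C6 0.98, 0.41, 0.00; C3-S1 1.06, 1.39, 1.86; C6-C9 1.04, 1.48, 1.97; C7-C3 1.87, 1.48, 1.03; C9-C5 1.96, 1.45, 1.03.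

S1-C6 is the bond from sulfur to the allylic methylene group, and C7-C5 joins the vinyl methylene end to the allyl methylene end; at the transition state S1-C6, which breaks, has gone through 59% of its change in bond order, the most among the bonds that form or break, and C7-C5, which forms, through 40%, the least. The transition state has a single imaginary frequency of 385i cm-1; of the stretching of the two forming and breaking bonds in that mode C7-C5 makes up the largest share, 73%. Reactant end of the path, transition state, product end: in that order, the sum of the Wiberg orders of the changing bonds that end at one atom: S1 (S1-C6 and C3-S1): 2.04, 1.80, 1.86, the transition state's neither the lowest nor the highest of the three by as much as 0.10.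

From the allyl vinyl sulfide up to the boat transition state the computed result is a 31.6 kcal/mol barrier in electronic energy above the reactant at its lowest located minimum at ωB97M-V/def2-TZVP//B3LYP-D3(BJ)/def2-SVP in the gas phase.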